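`COC(=O)OC[C@@:5]1([Cl:4])[N:9]=[N:2]1>>COC(=O)OC[C:5][Cl:4].[N:9]#[N:2]`

`CC[C@@:5]1([Cl:4])[N:9]=[N:2]1>>CC[C:5][Cl:4].[N:9]#[N:2]`

Read from left to right, both reactions drawn here are of one class: each is a loss of dinitrogen from a diazirine to a carbene.

The methoxycarbonyloxy member and the methyl member share one core. Each starts from a ring of three atoms, one carbon and two nitrogens, with a double bond between the nitrogens. In both, the ring carbon C5 carries the chlorine Cl4 and a methylene carbon, and N9 and N2 are the ring nitrogens. The change as drawn is also the same in both: C5-N9 breaks and C5-N2 breaks, so the ring opens and the two nitrogens leave as a unit. The N9-N2 bond, double in the ring, rises to a triple bond in the departing dinitrogen.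

The one group that differs hangs on the methylene carbon. In the methoxycarbonyloxy member that carbon bears an oxygen, which leads on to a carbonyl carbon with a methoxy group. In the methyl member it bears a methyl group, which makes the side chain on C5 an ethyl chain. In each member the changed group sits one atom away from C5, with the methylene carbon between them, and none of its own bonds forms or breaks. The products are dinitrogen and a carbene: C5 is left with two bonds, one to Cl4 and one to the methylene carbon.

A barrier means, for both members, the height above the reactant at its lowest located minimum; a gap is called only where it is larger than 1.0 kcal/mol; all barriers here are electronic energies in the gas phase; the energies at both levels rest on the geometries optimised at B3LYP-D3(BJ)/def2-SVP.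

The methoxycarbonyloxy member's barrier stands at 32.0 kcal/mol and the methyl member's at 34.2 kcal/mol at B3LYP-D3(BJ)/def2-SVP: the two lie 2.2 kcal/mol apart, and the methoxycarbonyloxy member has the lower barrier.

The barriers at B3LYP-D3(BJ)/def2-TZVP are 27.1 kcal/mol for the methoxycarbonyloxy member and 29.6 kcal/mol for the methyl member: the methoxycarbonyloxy member has the lower barrier, by 2.5 kcal/mol.

Between B3LYP-D3(BJ)/def2-SVP and B3LYP-D3(BJ)/def2-TZVP the two barriers move by -4.9 kcal/mol (the methoxycarbonyloxy member) and -4.6 kcal/mol (the methyl member); the gap between the two, counted as the methyl member's barrier less the methoxycarbonyloxy member's, changes from +2.2 kcal/mol to +2.5 kcal/mol, by 0.3 kcal/mol.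

Across 102 counted pairs of 78 reactions in this class, the sizes of the moves have these medians: 4.3 kcal/mol for a barrier, 0.3 kcal/mol for a gap; for eight of ten gaps the move is 0.7 kcal/mol or less; counted over the 60 pairs whose gap is called at B3LYP-D3(BJ)/def2-SVP: the same order at B3LYP-D3(BJ)/def2-TZVP in 58, the other order in none, too close to call in 2; this pair is among those counted.

When a further pair of the class is taken up, take the gap at B3LYP-D3(BJ)/def2-SVP as the estimate of the gap at B3LYP-D3(BJ)/def2-TZVP, usually to within 0.7 kcal/mol; against a gap's 0.3 kcal/mol, a barrier's own median move is 4.3 kcal/mol: twice as much or more; what is counted is what the change of level does to a pair's gap, not the error of either level.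

This pair's gap moves by 0.3 kcal/mol, within the allowance of 0.7 kcal/mol; the order of the two holds, with the methoxycarbonyloxy member the lower at B3LYP-D3(BJ)/def2-SVP as at B3LYP-D3(BJ)/def2-TZVP.

How often such an estimate holds was counted on some computed cases of the class; for further cases it may hold less often.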